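The open-chain diene on the left of `C/[CH:4]=[C:5](\N)[C:7](N)=[CH2:6]>>C[CH:4]1[CH2:6][C:7](N)=[C:5]1N` carries an amino group on each of its two inner carbons, C5 and C7, and a methyl group on the chain end C4, whereas the other chain end, C6, is a bare methylene end. Sorted by what happens to the bonds, this step stands with steps that start from one molecule, from a public data set, recomputed at one level, in which likewise a carbon-carbon bond forms, a carbon-carbon single bond becomes a double bond and two carbon-carbon double bonds become single bonds. The class takes in which changing bonds share an atom and leaves out all else in a structure; in size the members go up to 10 non-hydrogen atoms. Along the four-carbon chain of the reactant, C4 and C5 share a double bond, C5 and C7 a single bond, and C7 and C6 a double bond. C4 carries one hydrogen beside its methyl group, C5 and C7 carry no hydrogen, and C6 carries two hydrogens. The step joins the two chain ends: the C4-C6 bond forms. In the same step C5-C4 drops to a single bond, C7-C6 drops to a single bond, and C5-C7 rises to a double bond. At the saddle point C4, C5, C7 and C6 form a ring of four atoms. The product is a cyclobutene with a new ring of four carbons: its double bond lies between the amino-bearing carbons C5 and C7, C4 now bears the methyl group, one hydrogen and the new bond to C6, and C6 is a ring methylene. B3LYP-D3(BJ)/def2-SVP, gas phase, for energies, geometries and harmonic frequencies alike; in this class one molecule passes through the saddle point, and both barriers count from the minimum at the reactant end of the path. No vibration is ever at rest; what all of them keep at absolute zero is the zero-point energy, and its change enters the barrier. In electronic energy the barrier is 42.1 kcal/mol, with zero-point energy 40.6 kcal/mol: this step's correction comes to -1.5 kcal/mol. In the 344 steps counted for this class the median correction is -1.3 kcal/mol, four in five from -1.8 kcal/mol to -0.8 kcal/mol; this step's correction lies inside that range. The rule to carry over: electronic barrier less 1.3 kcal/mol gives the barrier with zero-point energy, within 0.5 kcal/mol for at least four in five counted steps. Here: 42.1 kcal/mol less 1.3 kcal/mol leaves 40.8 kcal/mol, against 40.6 kcal/mol computed: 0.2 kcal/mol apart, inside the margin.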